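Which groups sit on or next to the reacting atoms? The structures as drawn answer that, and the step reads `O=C[C:7]#[N+:3][S-:4].CC(C)(C)C(=O)[CH:5]=[CH2:6]>>CC(C)(C)C(=O)[C@@H:5]1[S:4][N:3]=[C:7](C=O)[CH2:6]1`. The step drawn here, read from left to right, is a 1,3-dipolar cycloaddition of a nitrile sulfide to an alkene.

What does the nitrile sulfide carry? Its chain runs from the aldehyde group through C7 to N3 and on to S4. C7 bears the aldehyde carbon directly and is triple-bonded to N3. N3 carries the formal positive charge. S4 stands at the end of the chain, with the formal negative charge and no further substituent.

And the alkene? C5 and C6 share its double bond. C5 carries one hydrogen and the ketone carbonyl, and the carbonyl carbon in turn bears a tert-butyl group. C6 is the methylene end, with two hydrogens and no other substituent.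

Which bonds change, and between which atoms? Two bonds form: C7-C6 joins the carbon of the nitrile sulfide to the methylene end, and S4-C5 joins the sulfur to the carbon that bears the ketone. C7-N3 drops to a double bond. C6-C5 drops to a single bond. The aldehyde and ketone groups take part in none of these changes as drawn.

What is new in the product? It holds a five-membered ring with sulfur and nitrogen side by side. C7 now bears the aldehyde group and a double bond to N3. C5 bears the ketone, a hydrogen and S4, and is a stereocentre as drawn. C6 is a ring methylene, and N3 and S4 are neutral as drawn.

The geometries come from B3LYP-D3(BJ)/def2-SVP; the barriers, electronic energies in the gas phase, count from the complex of the two partners. The two molecules first bind to a complex that lies 8.5 kcal/mol below them at M06-2X/def2-TZVP; from the separated molecules the saddle point stands at 1.5 kcal/mol: the barriers here count from the complex, where the climb starts.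

The barrier of this step: 10.0 kcal/mol at M06-2X/def2-TZVP; 9.8 kcal/mol at ωB97M-V/def2-TZVP; the move, -0.2 kcal/mol. The 667 steps of its class computed alike show -0.9 kcal/mol in the median for that change, eight of ten between -1.5 kcal/mol and -0.3 kcal/mol: this step lies over the upper end of that span. What to allow for on a next step of this class computed alike: 0.6 kcal/mol around the barrier at M06-2X/def2-TZVP with the class's median added, as in eight of ten or more of these steps. For this step the sum did not come within the allowance: 9.1 kcal/mol, 0.7 kcal/mol from its barrier at ωB97M-V/def2-TZVP; taken as it is, the barrier at M06-2X/def2-TZVP misses that at ωB97M-V/def2-TZVP by 0.2 kcal/mol; this step is one of the 667 steps counted.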